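`CC(=O)[N-:3][N+:5](C)=[CH2:1].CN(C)C(=O)[C:2]#[CH:4]`

The bonds to be made are C1-C2 and N3-C4, as the labelled reaction `CC(=O)[N-:3][N+:5](C)=[CH2:1].CN(C)C(=O)[C:2]#[CH:4]>>CC(=O)[N:3]1[N:5](C)[CH2:1][C:2](C(=O)N(C)C)=[CH:4]1` draws them. The step drawn here, read from left to right, is a 1,3-dipolar cycloaddition of an azomethine imine to an alkyne. The azomethine imine is a three-atom chain running from C1 through N5 to N3. C1 is a methylene carbon joined by a double bond to N5, which carries the formal positive charge and a methyl group. N3 carries the formal negative charge and an acetyl group. In the alkyne, C4 is the terminal carbon and bears one hydrogen, while C2 bears the dimethylamide group through its carbonyl carbon. C1-C2 forms between the methylene end of the chain and the amide-bearing alkyne carbon, and N3-C4 forms between the anionic nitrogen and the terminal alkyne carbon. C1-N5 drops to a single bond. C2-C4 is drawn triple in the alkyne and double in the product. New in the product is a five-membered ring of N3, N5, C1, C2 and C4, neutral at both nitrogens, with C1 now a saturated ring carbon. The geometries come from B3LYP-D3(BJ)/def2-SVP; the barriers, electronic energies in the gas phase, count from the separated molecules. The barrier of this step: 3.0 kcal/mol at B3LYP-D3(BJ)/def2-SVP; 6.5 kcal/mol at B3LYP-D3(BJ)/def2-TZVP; the move, +3.5 kcal/mol. For that change the class's median is +4.2 kcal/mol over 392 steps computed alike; eight of ten lie between +3.2 kcal/mol and +5.2 kcal/mol; this step lies inside that span. For a next step computed alike expect the barrier at B3LYP-D3(BJ)/def2-TZVP within 1.0 kcal/mol of its barrier at B3LYP-D3(BJ)/def2-SVP plus the class's median: no fewer than eight of ten counted steps lay within the allowance. With nothing added this step's barriers at B3LYP-D3(BJ)/def2-SVP and at B3LYP-D3(BJ)/def2-TZVP lie 3.5 kcal/mol apart; after the median is added the sum, 7.2 kcal/mol, stands 0.7 kcal/mol away, within the allowance. This step belongs to the 392 steps counted.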